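In `C[S@@+:5]([CH2-:6])[CH2:9][CH3:1]>>C[S:5][CH3:6].[CH2:9]=[CH2:1]`, H1-C6 has to form, and H1-C1 and C9-S5 have to break. As drawn, from left to right, this step is an alpha',beta elimination of a free sulfonium ylide over five centres, the ylide carbon taking the beta hydrogen, giving an alkene and a sulfide. The reactant is one neutral molecule, a sulfonium ylide. S5 carries the formal plus charge, and C6, the methylene carbon bonded to it, carries the formal minus charge. The ethyl group is bonded to S5 through C9, and its methyl end, C1, bears H1 and two other hydrogens. S5 is drawn as a stereocentre, with a methyl group, C6 and C9 as its three different carbon groups. On the product side stand dimethyl sulfide and ethene. H1-C6 is the one new bond, and it turns C6 into a methyl group. H1-C1 breaks and C9-S5 breaks. C1-C9 rises to a double bond, and C9 and C1 are the two carbons of ethene, each a methylene end. S5 is now a neutral sulfide sulfur bearing two identical methyl groups, one of them C6, and its stereocentre is gone. The formal charges on S5 and C6 are gone as well. The two reaction energies told here are taken between the separate, relaxed molecules of the two sides, as the product side's energy less the reactant side's; throughout this class one molecule becomes two; the level is B3LYP-D3(BJ)/def2-SVP in the gas phase, for geometries and harmonic frequencies too; each species counts as an ideal gas at 1 atm, 298.15 K. In electronic energy the reaction energy is -29.0 kcal/mol, in free energy -40.8 kcal/mol: this step's correction comes to -11.8 kcal/mol. The entropy term alone comes to -10.8 kcal/mol: two molecules move and turn freely where one did, and what was vibration is now free motion; beside the entropy term stands -1.0 kcal/mol of zero-point energy and thermal enthalpy. Class aside, over 8,144 computed steps in which one molecule becomes two, none larger than 24 non-hydrogen atoms, the median of the corrections is -15.1 kcal/mol and four in five fall between -17.1 kcal/mol and -13.3 kcal/mol; for a similar step of a class not counted here: take 15.1 kcal/mol off its electronic reaction energy; margin 2.0 kcal/mol. The margin is too narrow for some kinds of splitting, though, which take off about 18 kcal/mol. Within the class, over 50 counted steps, the correction has its median at -12.9 kcal/mol; -13.6 kcal/mol to -11.8 kcal/mol holds four of five; the step told here stands at the upper end of that range. On a further step of the class the estimate of the reaction energy in free energy is its electronic reaction energy less 12.9 kcal/mol, give or take 1.1 kcal/mol (how far that range reaches from its median); it is the correction's spread that the margin measures: how accurate the reaction energy is at this level is another matter. For this step the coarser estimate is -44.1 kcal/mol, the computed value -40.8 kcal/mol: 3.3 kcal/mol away, outside the coarser rule's margin of 2.0 kcal/mol. The class's rule, worked likewise: -29.0 kcal/mol less 12.9 kcal/mol gives -41.9 kcal/mol, 1.1 kcal/mol from the computed -40.8 kcal/mol, inside the class's margin of 1.1 kcal/mol; the nearer estimate is the class's.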